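`[CH:7]#[N+:5][NH-:1].CS(=O)(=O)[C:6]#[N:2]>>CS(=O)(=O)[c:6]1[nH:1][n:5][cH:7][n:2]1`

`[CH:7]#[N+:5][NH-:1].COc1ccc(S(=O)(=O)[C:6]#[N:2])cc1>>COc1ccc(S(=O)(=O)[c:6]2[nH:1][n:5][cH:7][n:2]2)cc1`

Taken from left to right as drawn, the one reaction is a 1,3-dipolar cycloaddition of a nitrile imine to a cyano group and so is the other.

In the methyl member and the 4-methoxyphenyl member alike, the left-hand side holds the same nitrile imine: the chain C7, N5, N1, with a triple bond between C7 and N5, a positive formal charge on N5 and a negative formal charge on N1. Beside it stands a sulfonyl compound whose sulfur atom carries a cyano group, with C6 triple-bonded to N2. The right-hand side of each reaction is one molecule, built on a five-membered ring of the atoms C6, N1, N5, C7 and N2, with the sulfonyl group on C6 and neither formal charge left. Two bonds stand on the right-hand side that the left-hand side lacks: C7-N2 and N1-C6. Neither C7-N5 nor N2-C6 remains a triple bond; each of these two atom pairs is still bonded, now within the ring. The one group that differs is the substituent on sulfur: a methyl group in the methyl member, a 4-methoxyphenyl group in the 4-methoxyphenyl member. On the left-hand side this group is bonded to the sulfur atom and the sulfur atom to C6, so one atom lies between the group and C6. The right-hand side has the same sequence of group, sulfur and C6, with C6 now a ring atom.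

Reactants and products keep the structures optimised at B3LYP-D3(BJ)/def2-SVP, where their harmonic frequencies are computed as well; lower means more negative or less positive, and a lower member is named only where the two differ by more than 1.0 kcal/mol; the level B3LYP-D3(BJ)/def2-SVP and the gas phase are common to the four reaction energies; a reaction energy is, for both members, the difference between the separate, relaxed molecules of the two sides, left-hand side subtracted from right-hand side; in the free energies the temperature is 298.15 K and each molecule is an ideal gas at 1 atm; two molecules end as one in both reactions: translation and rotation are given up for vibration, a loss of entropy that the free energy counts and the electronic energy does not. The reaction energies in electronic energy are -93.2 kcal/mol (the methyl member) and -91.9 kcal/mol (the 4-methoxyphenyl member); the difference comes to 1.3 kcal/mol, and the lower value belongs to the methyl member. Taken in free energy, the reaction energy is -74.0 kcal/mol in the methyl member's case and -72.8 kcal/mol in the 4-methoxyphenyl member's: the methyl member is lower in reaction energy by 1.2 kcal/mol. Subtracting the methyl member's reaction energy from the 4-methoxyphenyl member's gives the energy of a formal exchange: the 4-methoxyphenyl member's reaction forwards, the methyl member's backwards. The step from electronic energy to free energy changes the reaction energy of the methyl member by +19.2 kcal/mol and that of the 4-methoxyphenyl member by +19.1 kcal/mol; the difference was +1.3 kcal/mol and becomes +1.2 kcal/mol: a change of 0.1 kcal/mol. Within the class (30 counted pairs from 34 reactions), one reaction energy shifts by 19.2 kcal/mol and a pair's difference by 0.4 kcal/mol (median sizes); in eight pairs out of ten the difference changes by 1.1 kcal/mol at most; of 20 pairs with a lower member in electronic energy, that member is still the lower in free energy in 19, the other one in none, and the call is too close in 1; that count includes this pair. If a further pair from the class is to be judged, no correction is applied: the difference in electronic energy is taken over in free energy, and eight times out of ten that misses by 1.1 kcal/mol or less; the ranking is kept in 19 of 20 ranked pairs; for a single reaction energy the median shift is 19.2 kcal/mol, two times the difference's 0.4 kcal/mol or more; the 1.1 kcal/mol reflects how the differences scatter, not how accurate the harmonic treatment is. For this pair the rule is off by 0.1 kcal/mol, a miss within the 1.1 kcal/mol that covers eight pairs in ten; the methyl member stays the lower member, in electronic energy and in free energy.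

How often such an estimate holds was counted on some computed cases of the class; for further cases it may hold less often.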